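Reactant end of the path, where the drawing still shows two separate molecules: the azide `Fc1c(F)c(F)c([N:1]=[N+:7]=[N-:4])c(F)c1F` and the alkyne `FC(F)C[C:8]#[CH:5]`. Start with the azide. It is a benzene ring with five fluorine atoms, and the sixth ring carbon carries a chain of three nitrogens. N1 is the nitrogen bonded to the ring, N7 stands in the middle with the formal plus charge, and N4 sits at the open end with the formal minus charge. Now the alkyne. C5 is the terminal carbon and carries the hydrogen. C8 is its partner across the triple bond and carries a methylene group, which leads on to a carbon with two fluorine atoms.

Next, the other side of the arrow: `Fc1c(F)c(F)c(-[n:1]2[n:7][n:4][c:8](CC(F)F)[cH:5]2)c(F)c1F`. That molecule has a five-membered ring with three nitrogens and two carbons. Reading round it from the nitrogen on the fluorinated ring: N1, N7, N4, C8, C5, and back to N1. The drawing has two bonds forming, N1-C5 and N4-C8. N1 keeps the fluorinated ring, C8 keeps its side chain, and C5 keeps its hydrogen. C5-C8 is the triple bond on the left and a ring bond on the right. N7-N4 is a link in the nitrogen chain on the left and a ring bond on the right.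

As drawn, from left to right, this step is a 1,3-dipolar cycloaddition of an azide to an alkyne.

Ground rules for these notes: unless something else is named, barriers are counted from the complex of the two partners and given in electronic energy, in the gas phase, at B3LYP-D3(BJ)/def2-SVP. A reminder for the bond figures: bond orders are Wiberg bond orders in the IAO basis. The path runs in one stage.

Look at N1 with C5 and N4 with C8 near the start of the stretch. 1% of the way along the stretch of the path in which the bonds change, the electronic energy at B3LYP-D3(BJ)/def2-SVP in the gas phase lies 14.0 kcal/mol above the complex of the two partners; N1-C5 measures 2.46 Å (bond order 0.07), N4-C8 measures 2.57 Å (0.07).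

How high does the path go? The calculation gives a barrier that comes to 20.4 kcal/mol above the complex of the two partners, in electronic energy at B3LYP-D3(BJ)/def2-SVP in the gas phase. Beside it stands a barrier that comes to 24.2 kcal/mol above the complex of the two partners, in electronic energy at ωB97M-V/def2-TZVP//B3LYP-D3(BJ)/def2-SVP in the gas phase.

Where does the transition state lie? 32% of the stretch of the path in which the bonds change lies before the transition state.

And how far have the bond changes come there? Judged by how far the bond changes have come at the transition state, 23% on average (under 40% early, over 60% late), the transition state is early; the per cent of the stretch says where it lies on the way, which is another measure.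

Then the same four atoms once more, N1 with C5 and N4 with C8. 99% of the way along the stretch of the path in which the bonds change, the electronic energy at B3LYP-D3(BJ)/def2-SVP in the gas phase lies 40.8 kcal/mol below the complex of the two partners; N1-C5 measures 1.47 Å (bond order 1.15), N4-C8 measures 1.38 Å (1.25).

The point at 99% of that stretch is not the path's end: its energy stands 21.7 kcal/mol above the minimum at the product end of the path. The step has a reaction energy of -62.5 kcal/mol between the minima at the two ends of the path, in electronic energy at B3LYP-D3(BJ)/def2-SVP in the gas phase.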